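`CO[C:3]([CH:2]=[CH2:4])=[CH2:7].C[C:6](C=O)=[CH2:1]`

Let us begin on the board with the ring of six atoms in which the bonds change: C4, C2, C3 and C7 from one molecule, C1 and C6 from the other. We write the methoxy member out in full, with its reacting atoms numbered: `CO[C:3]([CH:2]=[CH2:4])=[CH2:7].C[C:6](C=O)=[CH2:1]>>CO[C:3]1=[CH:2][CH2:4][CH2:1][C@:6](C)(C=O)[CH2:7]1`. Two bonds form, C4-C1 and C7-C6, and they tie the two ends of the diene to the two carbons of the partner's double bond. C4-C2, C3-C7 and C1-C6 each drop to a single bond, and C2-C3 rises to a double bond. In the drawn product, `CO[C:3]1=[CH:2][CH2:4][CH2:1][C@:6](C)(C=O)[CH2:7]1`, the new ring holds one double bond, between C2 and C3, and C6 has four carbon neighbours: C1, C7, a methyl carbon and the formyl carbon.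

The partner stays the same throughout, `[CH2:1]=[C:6](C)C=O`, with a methylene end at C1 and with the methyl and formyl groups on C6. What varies is the diene: `[CH2:4]=[CH:2][C:3](=[CH2:7])OC`, `[CH2:4]=[CH:2][C:3](=[CH2:7])F`, `[CH2:4]=[CH:2][C:3](=[CH2:7])Br` and `[CH2:4]=[CH:2][C:3](=[CH2:7])C(F)(F)F`. The group in question stands on C3 in all four. C3 is an end of neither new bond; it is an inner carbon of the diene, joined to C2 and to C7. We can sort the groups by the atom that touches C3: oxygen in the methoxy member, a halogen in the fluoro and bromo members, and carbon in the trifluoromethyl member, where that carbon bears three fluorines.

Two questions go on the board. How high is the barrier in each member? And what else changes from member to member along with that barrier?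

We need a convention for the energies: what follows is electronic energy at ωB97M-V/def2-TZVP on geometries from B3LYP-D3(BJ)/def2-SVP in the gas phase, with each barrier counted from the separated molecules, wherever nothing else is named. Across the four dienes, in rising order of the barrier in electronic energy above the separated molecules at ωB97M-V/def2-TZVP//B3LYP-D3(BJ)/def2-SVP in the gas phase: the trifluoromethyl member, 18.1 kcal/mol; the bromo member, 19.7 kcal/mol; the fluoro member, 20.8 kcal/mol, and the methoxy member, 21.6 kcal/mol, about the same. That leaves us with a range of 3.5 kcal/mol between the lowest and the highest value of the barrier in electronic energy above the separated molecules at ωB97M-V/def2-TZVP//B3LYP-D3(BJ)/def2-SVP in the gas phase in the series.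

Now we look inside the saddle points, and one more convention comes in: by bond order is meant the Wiberg bond order in the IAO basis, by charge the IAO charge, at B3LYP-D3(BJ)/def2-SVP. Where on the path do these saddle points stand? The transition state is early in all four members. We read the two forming bonds off each structure. The optimised geometries have lengths of 1.99 Å for C4-C1 and 2.61 Å for C7-C6 at the transition state of the methoxy member and lengths of 2.02 Å for C4-C1 and 2.63 Å for C7-C6 at the transition state of the fluoro member. Beside them stand lengths of 2.06 Å for C4-C1 and 2.59 Å for C7-C6 at the transition state of the bromo member and lengths of 2.09 Å for C4-C1 and 2.53 Å for C7-C6 at the transition state of the trifluoromethyl member.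

Which of the two new bonds has come further? At the transition state of the methoxy member, C4-C1 is further along than C7-C6, and at the transition state of the trifluoromethyl member, C7-C6 is less advanced than C4-C1. Turning to the halogens, at the transition state of the fluoro member, C7-C6 is less advanced than C4-C1, and C4-C1 is further along than C7-C6 at the transition state of the bromo member.

Does the C4-C1 distance at the transition state go along with the barrier?

Among the four members, in every pair that differs in both, the lower barrier in electronic energy above the separated molecules at ωB97M-V/def2-TZVP//B3LYP-D3(BJ)/def2-SVP in the gas phase goes with the longer C4-C1 distance at the transition state; in one further pair the barrier differs though that distance does not.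

Now the charge on C7, the diene carbon joined to C3. In rising order of the charge on C7 at the transition state: the methoxy member, -0.35 e; the fluoro member, -0.32 e; the bromo member, -0.28 e; the trifluoromethyl member, -0.25 e.

Does that charge go along with the barrier?

Among the four members, in every pair that differs in both, the lower barrier in electronic energy above the separated molecules at ωB97M-V/def2-TZVP//B3LYP-D3(BJ)/def2-SVP in the gas phase goes with the less negative charge on C7 at the transition state.

Last come the reaction energies. In rising order of the reaction energy in electronic energy between the separate, relaxed molecules of the two sides at ωB97M-V/def2-TZVP//B3LYP-D3(BJ)/def2-SVP in the gas phase: the trifluoromethyl member, -47.0 kcal/mol; the bromo member, -44.8 kcal/mol; the methoxy member, -43.4 kcal/mol, and the fluoro member, -43.3 kcal/mol, about the same.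

Does the reaction energy go along with the barrier here?

Among the four members, in every pair that differs in both, the lower barrier in electronic energy above the separated molecules at ωB97M-V/def2-TZVP//B3LYP-D3(BJ)/def2-SVP in the gas phase goes with the lower reaction energy between the separate, relaxed molecules of the two sides.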